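`N#C[C:3]1=[CH:8]CCCC1.C[C:5](=[O:6])[O:2][OH:1]`

The question is which bonds change when this ring alkene meets the peracid, and how high the barrier of the step is.

As drawn, a cyano group sits on C3 of the alkene and a single hydrogen on C8, in the reaction `N#C[C:3]1=[CH:8]CCCC1.C[C:5](=[O:6])[O:2][OH:1]>>N#C[C@:3]12CCCC[C@H:8]1[O:1]2.C[C:5]([OH:6])=[O:2]`.

As drawn, from left to right, this step is an epoxidation of an alkene by a peracid (the Prilezhaev reaction).

The alkene is a six-membered carbon ring with a double bond between C3 and C8. The other four ring atoms are methylene groups, and one of them is bonded to each end of the double bond. C3 bears no hydrogen; its third substituent is the cyano group, whose carbon is triple-bonded to nitrogen. In the peracid, C5 carries a methyl group, the double-bonded O6 and the single-bonded O2. O2 is linked to O1, and O1 stands at the end of the chain and bears H1.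

Three bonds form in this step and two break. O1 passes from the peracid to the alkene: C3-O1 forms, C8-O1 forms and O1-O2 breaks. C3-C8 drops to a single bond. H1 passes from O1 to O6: O1-H1 breaks and H1-O6 forms. At C5, O2-C5 rises to a double bond and C5-O6 drops to a single bond. The four methylene groups, the cyano group and the methyl group keep all their bonds as drawn.

The new ring has three members, C3, C8 and O1, and it shares the bond between C3 and C8 with the six-membered carbon ring. C3 now bears O1 beside its cyano group, and C8 bears O1 beside its hydrogen. The other product is acetic acid, with the former H1 on O6 and with O2 as its double-bonded oxygen.

B3LYP-D3(BJ)/def2-SVP for energies, geometries and harmonic frequencies alike, ideal gases at 298.15 K and 1 atm each; in this class two molecules meet at the saddle point, and barriers count from the separated molecules. A Gibbs free energy of activation adds to the electronic barrier the changes in zero-point energy, thermal enthalpy and, times minus the temperature, entropy. A correction of +11.1 kcal/mol leads from 13.4 kcal/mol in electronic energy to 24.5 kcal/mol in free energy. Two molecules become one unit at the saddle point, so free motion turns into vibration: the entropy term alone comes to +11.6 kcal/mol. Over 177 counted reactions of the class: a median of +10.8 kcal/mol, +10.2 kcal/mol to +11.8 kcal/mol for four in five; here it lies inside that range. Adding 10.8 kcal/mol to the electronic barrier of each of these reactions gave the one in free energy to within 1.0 kcal/mol in at least four cases in five: the margin to keep. 13.4 kcal/mol plus 10.8 kcal/mol makes 24.2 kcal/mol; computed: 24.5 kcal/mol; the gap, 0.3 kcal/mol, lies inside the margin. B3LYP-D3(BJ)/def2-SVP puts this step's electronic barrier too low. On the same geometries ωB97M-V/def2-TZVP gives this step an electronic barrier of 26.8 kcal/mol, though it may overshoot there.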